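Which bonds between labelled atoms have to be made and broken in `CC(=O)[N-:9][N+:7](C)=[CH2:8].CN(C)[CH:2]=[CH2:6]>>CC(=O)[N:9]1[N:7](C)[CH2:8][C@H:2](N(C)C)[CH2:6]1`?

The step drawn here, read from left to right, is a 1,3-dipolar cycloaddition of an azomethine imine to an alkene.

Two bonds form: C8-C2 and N9-C6. No bond breaks outright. C8-N7 drops to a single bond, and C2-C6 drops to a single bond.

What does the azomethine imine carry at its three reacting-chain atoms? The chain runs N9, N7, C8. N9 bears the formal negative charge and an acetyl group, attached through the carbonyl carbon. N7, the middle atom, bears the formal positive charge and a methyl group, and it is double-bonded to C8. C8 is a methylene end with two hydrogens.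

What does the alkene carry? Its two carbons, C2 and C6, are joined by a double bond. C2 bears a dimethylamino group, attached through its nitrogen, and one hydrogen. C6 is a methylene end with two hydrogens and no other group.

Which end of one molecule meets which end of the other? C8, the methylene end of the azomethine imine, bonds to C2, the carbon with the dimethylamino group. N9, the nitrogen with the acetyl group, bonds to C6, the methylene end of the alkene.

What is new in the product? It has a new five-membered ring, whose members run N9, N7, C8, C2, C6 and back to N9. Both ring nitrogens are neutral as drawn, N9 with the acetyl group and N7 with the methyl group. C2 bears the dimethylamino group and one hydrogen, and it is a stereocentre.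

Barriers from the separated molecules, in electronic energy, in the gas phase, on geometries optimised at B3LYP-D3(BJ)/def2-SVP.

13.6 kcal/mol at B3LYP-D3(BJ)/def2-SVP, 17.9 kcal/mol at B3LYP-D3(BJ)/def2-TZVP: this step's barrier moves by +4.3 kcal/mol between the two. The 95 steps of its class computed alike show +4.2 kcal/mol in the median for that change, eight of ten between +3.5 kcal/mol and +5.0 kcal/mol: this step lies inside that span. Add the class's median to a barrier at B3LYP-D3(BJ)/def2-SVP: in eight of ten or more of these steps the sum lay within 0.8 kcal/mol of the barrier at B3LYP-D3(BJ)/def2-TZVP; on a next step of the class allow for as much. This step's own sum, 17.8 kcal/mol, misses its barrier at B3LYP-D3(BJ)/def2-TZVP by 0.1 kcal/mol: within the allowance.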